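Look at what sits on the reacting atoms, as drawn. On one side you have isobutene, `C[C:8](C)=[CH2:9]`: C8 carries two methyl groups and the double bond to C9, and C9 is a methylene end with two hydrogens. On the other side you have formyl cyanide, `N#[C:6][CH:2]=O`: C2 carries one hydrogen, the oxygen of the aldehyde group and C6, which is the carbon of the cyano group. The whole step reads `C[C:8](C)=[CH2:9].N#[C:6][CH:2]=O>>C[C:8](C)([C:6]#N)[CH2:9][CH:2]=O`. Steps of two public data sets, computed anew, with the same pattern of forming, breaking and order-changing bonds between the same elements make up its class.

Now, what changes between the two sides? Take the new bonds. C8-C6 forms, and C9-C2 forms. Which bond is lost? C2-C6 breaks, the link between the aldehyde carbon and the cyano carbon of formyl cyanide. And what becomes of the double bond of isobutene? C8-C9 drops to a single bond. Those are all the changes in the heavy-atom skeleton, and they belong to one step. At the saddle point the reacting atoms form a ring of four atoms: C8, C9, C2 and C6.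

What stays as it was? The carbon-nitrogen triple bond and the carbon-oxygen double bond are drawn alike on both sides. Do any hydrogens change their atom? You can count them: C9 keeps its two, C2 keeps its one, and the two methyl groups stay on C8.

Where does that leave you? The product, `C[C:8](C)([C:6]#N)[CH2:9][CH:2]=O`, is an open chain. Its new feature is that the cyano group now stands on C8, which bears four carbons, and the aldehyde group now stands on the methylene carbon C9.

Gas phase, electronic energies, barriers from the separated molecules; the geometries come from B3LYP-D3(BJ)/def2-SVP. At M06-2X/def2-TZVP this step's barrier is 40.1 kcal/mol, at ωB97M-V/def2-TZVP 39.4 kcal/mol: a move by -0.7 kcal/mol. For that change the class's median is +0.1 kcal/mol over 189 steps computed alike; eight of ten lie between -1.0 kcal/mol and +1.5 kcal/mol; this step lies inside that span. A small median move, +0.1 kcal/mol: what counts on a next step of this class computed alike is the allowance, 1.4 kcal/mol around the barrier at M06-2X/def2-TZVP with the median added: it held in eight of ten or more of these steps. For this step the sum is 40.2 kcal/mol and the barrier at ωB97M-V/def2-TZVP 39.4 kcal/mol: 0.8 kcal/mol apart, within the allowance; taken as it is, the barrier at M06-2X/def2-TZVP misses that at ωB97M-V/def2-TZVP by 0.7 kcal/mol; this step is one of the 189 steps counted.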